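`C=C/[CH:9]=[N+:6](/C)[O-:7].C[C:1](C)=[CH:4]C(F)F`

Student: Which bonds change when these two molecules join into one ring, and how high is the climb on the way there?

Tutor: Two new bonds have to be made, C9-C4 and O7-C1, in this reaction: `C=C/[CH:9]=[N+:6](/C)[O-:7].C[C:1](C)=[CH:4]C(F)F>>C=C[C@@H:9]1[N:6](C)[O:7][C:1](C)(C)[C@H:4]1C(F)F`. The step drawn here, read from left to right, is a 1,3-dipolar cycloaddition of a nitrone to an alkene. Two drawn double bonds also change: C9-N6 drops to a single bond, and C4-C1 drops to a single bond. No bond is drawn as breaking outright.

Take the partners one at a time. In `C=C/[CH:9]=[N+:6](/C)[O-:7]`, C9 carries a vinyl group and a double bond to N6, N6 carries a methyl group and the formal positive charge, and O7, bonded to N6, carries the formal negative charge. In `C[C:1](C)=[CH:4]C(F)F`, C1 carries two methyl groups, C4 carries the difluoromethyl group, and a double bond joins the two. The new bonds join C9 and O7, the two ends of the chain C9, N6, O7, to C4 and C1. The product `C=C[C@H:9]1[C@H:4](C(F)F)[C:1](C)(C)[O:7][N:6]1C` holds a ring of five atoms. Neither N6 nor O7 carries a formal charge there, and the vinyl group on C9 is drawn unchanged. The transition state of this step is endo, with the difluoromethyl group as the reference.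

The drawing leaves two things open: where the transition state lies, and in what order the new bonds come. For those we turn to the calculation. What follows is electronic energy at B3LYP-D3(BJ)/def2-SVP in the gas phase, with each barrier counted from the complex of the two partners, wherever nothing else is named. The bond orders are of Wiberg's kind, in the IAO basis.

The pairs to watch are C9 with C4 and O7 with C1, and at 2% of the stretch of the path in which the bonds change, the electronic energy at B3LYP-D3(BJ)/def2-SVP in the gas phase is 6.7 kcal/mol above the complex of the two partners, with C9-C4 at 2.75 Å (bond order 0.04), O7-C1 at 2.48 Å (0.06).

Where does the transition state lie? The transition state is reached at 52% of the stretch of the path in which the bonds change. That saddle point carries a 19.2 kcal/mol barrier at B3LYP-D3(BJ)/def2-SVP in the gas phase, in electronic energy, above the complex of the two partners. Right beside it stands a 20.4 kcal/mol barrier at ωB97M-V/def2-TZVP//B3LYP-D3(BJ)/def2-SVP in the gas phase, in electronic energy, above the complex of the two partners.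

Is this transition state early, central or late, going by the new bonds? Early or late is judged here by the bond orders: on average the two forming bonds have come 43% of their way at the transition state (early under 40%, late over 60%), which makes it central; the place on the way, in per cent of the stretch, is a second measure. As for its profile, the path has a single stage.

Do the two new bonds change together or one after the other? Along the path O7-C1 and C9-C4 change together. C9-C4 has made half of its change by 57% of the stretch of the path in which the bonds change, and O7-C1 has made half of its change by 57% of that stretch.

Then look again at C9-C4 and O7-C1: at 76% of the stretch of the path in which the bonds change, the electronic energy at B3LYP-D3(BJ)/def2-SVP in the gas phase is 11.4 kcal/mol above the complex of the two partners, with C9-C4 at 1.88 Å (bond order 0.72), O7-C1 at 1.80 Å (0.66). At 76% of that stretch the path is not yet at its end: the energy there lies 22.6 kcal/mol above the minimum at the product end of the path. The step carries a -11.2 kcal/mol reaction energy at B3LYP-D3(BJ)/def2-SVP in the gas phase, in electronic energy, between the minima at the two ends of the path. This step's reaction energy is better taken from ωB97M-V/def2-TZVP, which on the same geometries gives -21.0 kcal/mol.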